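`CS[C:8](=[S:4])[O:5][c:6]1ccccc1-c1ccc(Br)cc1>>CS[C:8]([S:4][c:6]1ccccc1-c1ccc(Br)cc1)=[O:5]`

`CS[C:8](=[S:4])[O:5][c:6]1ccccc1C(F)F>>CS[C:8]([S:4][c:6]1ccccc1C(F)F)=[O:5]`

The two reactions drawn here belong to one class: read from left to right, each is a 1,3 shift of an aryl group from oxygen to sulfur in O-aryl thiono compounds.

The single change between the two structures is the group on the benzene ring: the 4-bromophenyl member carries a 4-bromophenyl group there, the difluoromethyl member a difluoromethyl group. Everything else in the two drawings is the same. Each reactant has a central thiocarbonyl carbon, C8, with three partners: a methylthio group, a double bond to S4, and a single bond to O5. O5 is in turn bonded to C6 of the benzene ring. In both reactions C6-S4 forms and C6-O5 breaks. O5-C8 rises to a double bond and C8-S4 drops to a single bond. The methylthio group stays on C8. The changed group stands on the ring carbon directly next to C6, so it sits next to an atom that gains one bond and loses another; it is on none of O5, S4 or C8. In the 4-bromophenyl member that ring carbon carries a second benzene ring through a carbon-carbon bond, with bromine para to that link. In the difluoromethyl member it carries a single carbon with two fluorines and one hydrogen. In each product C8 holds a double bond to O5, a single bond to S4 and the methylthio group, and S4 is bonded to C6 of the ring.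

A gap is called only where it is larger than 1.0 kcal/mol; the barriers are given at B3LYP-D3(BJ)/def2-SVP, in the gas phase, all of them; for either member a barrier is the height above the reactant at its lowest located minimum; both kinds of energy are computed on one set of geometries, optimised at B3LYP-D3(BJ)/def2-SVP, with the harmonic frequencies from there; for the free energies every molecule counts as an ideal gas at 1 atm and 298.15 K.

In electronic energy the calculation gives 40.8 kcal/mol for the 4-bromophenyl member and 39.7 kcal/mol for the difluoromethyl member; between the two lies a gap of 1.1 kcal/mol, the difluoromethyl member being the lower.

In free energy, the 4-bromophenyl member has a barrier of 39.4 kcal/mol and the difluoromethyl member one of 38.4 kcal/mol: 1.0 kcal/mol apart, and so too close to call.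

The change from electronic energy to free energy moves the 4-bromophenyl member's barrier by -1.4 kcal/mol and the difluoromethyl member's by -1.3 kcal/mol; with its sign, as the difluoromethyl member's barrier less the 4-bromophenyl member's, the gap reads -1.1 kcal/mol and then -1.0 kcal/mol: a move of 0.1 kcal/mol.

Taking the counted pairs of the class together, 160 pairs of 145 reactions, the sizes of the moves have these medians: 1.4 kcal/mol for a barrier, 0.3 kcal/mol for a gap; for eight of ten gaps the move is 0.5 kcal/mol or less; of the 41 pairs with a called gap in electronic energy the order is the same in free energy for 29, the other way round for none and too close to call for 12; this pair is one of those counted.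

Turning to a further pair of the class, the gap in free energy is estimated as the gap in electronic energy, plus or minus 0.5 kcal/mol in eight cases of ten; a barrier by itself moves by 1.4 kcal/mol in the median, at least twice as far as a gap (0.3 kcal/mol); how true the harmonic treatment is lies outside these numbers.

Worked on this pair: a move of 0.1 kcal/mol, within the allowance of 0.5 kcal/mol; the order of the two is called in electronic energy and too close to call in free energy.

How often such an estimate holds was counted on some computed cases of the class; for further cases it may hold less often.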